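`COC(=O)[C:1]1=[C:4](C(=O)N(C)C)[N:9](C)[C:8](=[O:2])[C:7]1=[O:10]`

A: Start with the ring: five atoms, C1, C4, N9, C8 and C7 in that sequence, with C7 bonded back to C1. The ester group sits on C1, the dimethylamide group on C4 and a methyl group on N9, while C8 and C7 are neighbouring carbonyl carbons bearing O2 and O10. Here is the step as drawn: `COC(=O)[C:1]1=[C:4](C(=O)N(C)C)[N:9](C)[C:8](=[O:2])[C:7]1=[O:10]>>COC(=O)[C:1](/[C:4](C(=O)N(C)C)=[N:9]/C)=[C:7]=[O:10].[C-:8]#[O+:2]`.

B: Which bonds have to go?

A: N9-C8 breaks and C8-C7 breaks. C8 then has its bond to O2 and nothing else, so it leaves as carbon monoxide.

B: Does anything new join up?

A: No two atoms that start apart end up bonded. What remains of the ring changes by bond order alone.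

B: Walk along that chain.

A: It runs C7, C1, C4, N9. N9-C4 rises to a double bond, which gives an imine with the methyl group still on N9. C1-C4 drops to a single bond. C7-C1 rises to a double bond, and C1, C7 and O10 then make up a ketene.

B: And the substituents?

A: The ester group stays on C1 and the dimethylamide group stays on C4, and neither appears among the bonds that change.

B: What about formal charges as drawn?

A: The reactant and the ketene product are drawn without any. The carbon monoxide is drawn with a triple bond, a formal minus on C8 and a formal plus on O2.

B: So one cyclic molecule becomes two molecules, and every ring atom takes part. How high is the barrier to that?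

A: No structure was relaxed in a solvent: each number there rests on single points at the gas-phase geometries and is set against the gas phase; energies are electronic, at B3LYP-D3(BJ)/def2-SVP, the barrier counted from the minimum at the reactant end of the path; 0.5 kcal/mol or less counts as about the same. The calculation gives a barrier of 44.0 kcal/mol in the gas phase.

B: In acetonitrile the conductor-like model raises the barrier by 5.1 kcal/mol and SMD raises it by 6.7 kcal/mol.

A: In toluene the conductor-like model raises the barrier by 2.8 kcal/mol and SMD raises it by 4.2 kcal/mol.

B: Acetonitrile leaves the barrier 2.3 kcal/mol above where toluene leaves it, both in the conductor-like model.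

A: Charges are IAO charges.

B: The labelled atoms are the ring atoms C1, C4, N9, C8 and C7 plus the carbonyl oxygens O2 on C8 and O10 on C7; at them N9-C8 and C8-C7 break, N9-C4 and C7-C1 rise to double bonds, C8-O2 rises to a triple bond, C1-C4 drops to a single bond, and C7-O10 is drawn double on both sides.

A: At the transition state the labelled atoms bear 0.15 e less charge, signs aside, than at the reactant end of the path. In every 100 steps computed alike whose labelled atoms bear over 0.10 e less charge, signs aside, at the transition state, acetonitrile in the conductor-like model lowers the barrier in 31, raises it in 34 and leaves it about the same in 35: this step belongs to the 34 with the higher barrier; in SMD acetonitrile raises this step's barrier.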